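The question: how high is the barrier of the shift `[H]/[N:1]=[CH:8]/[O:4][C:9](=C)N>>C=[C:9](N)[NH:1][CH:8]=[O:4]`, and how far does that number differ from level to level on a single set of optimised structures?

The bond C9-N1 has to form and the bond C9-O4 has to break. In the same step, C8-O4 rises to a double bond and C8-N1 drops to a single bond. Read off the structures, the unit that migrates is C9 with its amino group and its methylene end: it leaves O4 and arrives on N1, while C8 and N1 each keep their hydrogen. At the saddle point the reacting atoms C9, N1, C8 and O4 form a ring of four atoms.

The saddle point and the minima on both sides were optimised at B3LYP-D3(BJ)/def2-SVP in the gas phase. The other levels, B3LYP/def2-SVP, M06-2X/def2-TZVP and ωB97M-V/def2-TZVP, are single points on those same geometries. Three things are open. What does the dispersion term do to the barrier? What does each change of level do to it? And how high is the barrier at each level, with what reaction energy?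

For all that comes, energies are given in electronic energy at B3LYP-D3(BJ)/def2-SVP in the gas phase, unless something else is named, and a barrier is counted from the minimum at the reactant end of the path.

Start with the dispersion term: at B3LYP-D3(BJ)/def2-SVP, in electronic energy, the D3(BJ) dispersion term moves the barrier, counted from the minimum at the reactant end of the path, by 0.6 kcal/mol, which counts as about the same. Then the saddle point and its two minima are taken to another functional and another basis set at once, and in electronic energy in the gas phase, the change from B3LYP-D3(BJ)/def2-SVP to M06-2X/def2-TZVP//B3LYP-D3(BJ)/def2-SVP raises the barrier, counted from the minimum at the reactant end of the path, by 4.4 kcal/mol. The third single point keeps that basis set and brings in another functional: in electronic energy in the gas phase, the change from B3LYP-D3(BJ)/def2-SVP to ωB97M-V/def2-TZVP//B3LYP-D3(BJ)/def2-SVP moves the barrier, counted from the minimum at the reactant end of the path, by 1.0 kcal/mol, which counts as about the same.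

Now the barriers themselves, in the same order. The starting figure for this four-membered saddle point is a barrier of 45.4 kcal/mol in electronic energy above the minimum at the reactant end of the path at B3LYP-D3(BJ)/def2-SVP in the gas phase. Removing the dispersion term leaves a barrier of 46.0 kcal/mol in electronic energy above the minimum at the reactant end of the path at B3LYP/def2-SVP//B3LYP-D3(BJ)/def2-SVP in the gas phase. The next single point assigns the step a barrier of 49.8 kcal/mol in electronic energy above the minimum at the reactant end of the path at M06-2X/def2-TZVP//B3LYP-D3(BJ)/def2-SVP in the gas phase. The third one comes to a barrier of 46.3 kcal/mol in electronic energy above the minimum at the reactant end of the path at ωB97M-V/def2-TZVP//B3LYP-D3(BJ)/def2-SVP in the gas phase.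

What lies at the far end of the path, in the product `C=C(N)NC=O`, with its carbon-oxygen double bond? The geometry's own level assigns the step a reaction energy of -21.8 kcal/mol in electronic energy between the minima at the two ends of the path at B3LYP-D3(BJ)/def2-SVP in the gas phase. Removing the dispersion term leaves a reaction energy of -21.5 kcal/mol in electronic energy between the minima at the two ends of the path at B3LYP/def2-SVP//B3LYP-D3(BJ)/def2-SVP in the gas phase. The next single point yields a reaction energy of -18.2 kcal/mol in electronic energy between the minima at the two ends of the path at M06-2X/def2-TZVP//B3LYP-D3(BJ)/def2-SVP in the gas phase. The third one comes to a reaction energy of -18.8 kcal/mol in electronic energy between the minima at the two ends of the path at ωB97M-V/def2-TZVP//B3LYP-D3(BJ)/def2-SVP in the gas phase.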